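Before anything happens, look at which groups sit on the reacting atoms in the step as drawn: `O=[S:4]1(=O)[CH2:7][CH:3]=[CH:8][C@H:6]1Oc1ccccc1>>O=[S:4]=O.c1ccc(O/[CH:6]=[CH:8]/[CH:3]=[CH2:7])cc1`. As drawn, from left to right, this step is a cheletropic loss of sulfur dioxide from a 3-sulfolene to a diene.

What do you see at sulfur? S4 carries two oxo oxygens and two carbon neighbours, C6 and C7, and those two carbon-sulfur bonds tie it into a ring. Count round that ring and you get five atoms: S4, C7, C3, C8 and C6. Now go to the carbons next to sulfur. C7 is a plain methylene carbon with two hydrogens. C6 is different: it bears one hydrogen and a phenoxy group, attached through its oxygen, and it is the one stereocentre of the molecule. Between these two carbons lie C3 and C8, each with one hydrogen, joined by the only double bond of the ring. The phenyl ring of the phenoxy group has no bond on the list of changes.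

Which bonds change, then? Two bonds break: C7-S4 and C6-S4. Sulfur departs with its two oxygens as a molecule of its own, `O=S=O`. And the four carbons? C7-C3 rises to a double bond, C8-C6 rises to a double bond, and C3-C8 drops to a single bond. What is new in the open chain `[CH2:7]=[CH:3]/[CH:8]=[CH:6]/Oc1ccccc1`? C7 is now a terminal methylene carbon, and C6, with its hydrogen and its phenoxy group, is now a doubly bonded carbon and no stereocentre.

Geometries from B3LYP-D3(BJ)/def2-SVP; on them electronic energies in the gas phase, barriers from the reactant at its lowest located minimum. This step's barrier is 12.2 kcal/mol at B3LYP-D3(BJ)/def2-SVP and 26.3 kcal/mol at ωB97M-V/def2-TZVP: it moves by +14.1 kcal/mol. The class's own record, 477 steps computed alike: a median move of +14.2 kcal/mol, eight of ten from +13.2 kcal/mol to +15.4 kcal/mol: this step lies inside that span. The barrier at B3LYP-D3(BJ)/def2-SVP with the class's median added came within 1.2 kcal/mol of the barrier at ωB97M-V/def2-TZVP in eight of ten or more of these steps: allow for as much on a next step of the class. For this step too the sum came within the allowance: 26.4 kcal/mol, 0.1 kcal/mol from its barrier at ωB97M-V/def2-TZVP.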